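How high is the barrier for this step, what does its transition state look like, and how close can someone get from the structures alone?

Let us begin with what the forecaster could see and what it could not. The forecaster saw the structures, the bonds that change, the level, the medium and what was asked; it saw no number of the calculation. The step as drawn is `C[CH:2]=[N+:1]=[N-:6].COC(OC)[C:5]#[CH:8]>>COC(OC)[C:5]1=[CH:8][N:6]=[N:1][C@H:2]1C`. As drawn, from left to right, this step is a 1,3-dipolar cycloaddition of a diazo compound to an alkyne. Partner A is `C[CH:2]=[N+:1]=[N-:6]`, which bears N1, C2 and N6, and partner B is `[CH:8]#[C:5]C(OC)OC`, which bears C5 and C8.

Read the drawing slowly. C2 carries a methyl group and a hydrogen, and it is joined to N1, which in turn is joined to the terminal N6. C5 carries the carbon with the two methoxy groups, and C8 is the end of the triple bond, with its hydrogen. Two bonds form, C2-C5 and N6-C8, and a ring of five atoms closes through C2, N1, N6, C8 and C5. The drawn product has a double bond between N1 and N6 and another between C5 and C8, while the double bond between C2 and N1 has become single.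

The forecaster reasoned that the methyl group on C2 would make partner A fairly electron-rich. It thought that the acetal group on C5 would be a mild acceptor by induction through its two oxygens, and that it would be no strong acceptor like a carbonyl. From these two points the forecaster inferred a figure for the barrier above the separated molecules. The forecaster reasoned that C2-C5 should be the shorter forming bond at the transition state because a nucleophilic carbon would meet an electrophilic carbon there, though it was probably mistaken in taking C5, rather than the terminal C8, for the more electrophilic end of the alkyne. It thought that N6-C8 should stay longer because C8 would, on that same doubtful premise, be the less electrophilic site and a nitrogen-carbon bond would be weaker at long range. It reasoned that two new sigma bonds gained at the cost of pi bonds would make the step strongly exothermic, and that the transition state should therefore come early.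

Now we turn to the calculation. The level is ωB97M-V/def2-TZVP//B3LYP-D3(BJ)/def2-SVP in the gas phase, the energies are given in electronic energy and a barrier is counted from the separated molecules, unless something else is named. Start from the two ends of the path, where the calculation gives a -61.8 kcal/mol reaction energy in electronic energy between the separate, relaxed molecules of the two sides at ωB97M-V/def2-TZVP//B3LYP-D3(BJ)/def2-SVP in the gas phase. Next come the frontier orbitals of the two partners: the gap from the HOMO of partner A to the LUMO of partner B at B3LYP-D3(BJ)/def2-SVP, 6.4 eV, and the gap from the HOMO of partner B to the LUMO of partner A at B3LYP-D3(BJ)/def2-SVP, 6.2 eV, are about the same. The distortion of each partner and the contact between them give another view of the saddle point: the 14.2 kcal/mol of electronic energy to distort partner A, the 9.2 kcal/mol of electronic energy to distort partner B and the electronic interaction energy of -16.0 kcal/mol between them add up to the barrier of 7.4 kcal/mol in electronic energy above the separated molecules at B3LYP-D3(BJ)/def2-SVP in the gas phase. How high is the saddle point itself? One set of structures, the saddle point and the minima on both sides as optimised at B3LYP-D3(BJ)/def2-SVP, gives a barrier in electronic energy above the separated molecules in the gas phase of 7.4 kcal/mol at B3LYP-D3(BJ)/def2-SVP, 6.5 kcal/mol at B3LYP-D3(BJ)/6-31G(d), 9.2 kcal/mol at PBE0-D3(BJ)/def2-TZVP, 10.3 kcal/mol at ωB97X-D/def2-SVP and 11.1 kcal/mol at ωB97M-V/def2-TZVP. The blind forecast of 14.0 kcal/mol for the barrier in electronic energy above the separated molecules at ωB97M-V/def2-TZVP//B3LYP-D3(BJ)/def2-SVP in the gas phase came out 2.9 kcal/mol too high.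

What about its geometry? The optimised structure has C2-C5 measuring 2.26 Å at the transition state. The forecast of 2.20 Å for C2-C5 came out 0.06 Å too short, which counts as a hit. For the other new bond it has N6-C8 measuring 2.36 Å. The forecast of 2.42 Å for N6-C8 came out 0.06 Å too long, which counts as a hit. Beside these distances stands the ring of the product, with C2-C5 measuring 1.50 Å at the product end of the path and N6-C8 measuring 1.43 Å.

How far have the bonds come at the saddle point? Bond orders are Wiberg bond orders in the IAO basis and charges are IAO charges, at B3LYP-D3(BJ)/def2-SVP. The new bonds show a bond order of 0.28 for C2-C5 at the transition state and a bond order of 0.24 for N6-C8. The bonds of the two partners stand at a bond order of 1.32 for C2-N1, a bond order of 2.59 for C5-C8 and a bond order of 2.29 for N1-N6. The path runs in one stage, with a synchronicity of 0.88 at the transition state. C2-C5 has made 28% of its change in bond order at the transition state, and N6-C8 has made 21% of its change in bond order. The two forming bonds have made 25% of their change in bond order on average. The blind forecast that the transition state would be early holds: this is an early transition state.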